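`C[C:9](F)=[C:7]=O.CC(C)[CH:8]=[O:3]>>CC(C)[C@@H:8]1[C@:9](C)(F)[C:7](=O)[O:3]1`

`C[C:9](Cl)=[C:7]=O.CC(C)[CH:8]=[O:3]>>CC(C)[C@H:8]1[C@@:9](C)(Cl)[C:7](=O)[O:3]1`

The pair shown is made of two reactions of a single class: from left to right as drawn, a [2+2] cycloaddition of a ketene with a carbonyl compound to a beta-lactone each time.

The fluoro member and the chloro member start from the same aldehyde, with an isopropyl group on its carbonyl carbon C8 and with O3 as its carbonyl oxygen. The partner in each case is a ketene: C7 is the carbon that carries the ketene oxygen, and C9 is the carbon double-bonded to C7, with a methyl group on it. Two molecules therefore stand on the left-hand side. The right-hand side of each reaction is one molecule, a beta-lactone, whose ring has four atoms. The right-hand side has two bonds that the left-hand side lacks: C9-C8 forms and C7-O3 forms. These two close the ring. Two double bonds are gone: C9-C7 drops to a single bond, and C8-O3 drops to a single bond. The one group that changes is the halogen on C9: the fluoro member has fluorine there, the chloro member chlorine. On the left-hand side it sits directly on C9, one of the two ketene carbons. On the right-hand side it sits on that same atom, now the ring carbon bonded to C8 and C7, and C9 is an atom whose bonds change.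

Neither the level nor the medium changes: each number is a reaction energy at B3LYP-D3(BJ)/def2-SVP in the gas phase; a reaction energy is, for both members, the difference between the separate, relaxed molecules of the two sides, left-hand side subtracted from right-hand side; the same structures, optimised at B3LYP-D3(BJ)/def2-SVP, are used for both kinds of energy, and the harmonic frequencies come from that level; lower means further towards the negative; at 1.0 kcal/mol or less apart, two reaction energies are too close to call; free energy is meant at 298.15 K, with each molecule as an ideal gas at 1 atm; two molecules end as one in both reactions: translation and rotation are given up for vibration, a loss of entropy that the free energy counts and the electronic energy does not.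

For the reaction energy in electronic energy the calculation returns -46.7 kcal/mol for the fluoro member and -39.9 kcal/mol for the chloro member; the two differ by 6.8 kcal/mol, with the fluoro member the lower.

In free energy the fluoro member shows a reaction energy of -28.2 kcal/mol, the chloro member one of -21.3 kcal/mol: a difference of 6.9 kcal/mol, and the fluoro member lies lower.

Run the chloro member's reaction forwards and the fluoro member's backwards, on paper: the energy of that exchange is the chloro member's reaction energy less the fluoro member's.

On going from electronic energy to free energy the reaction energy of the fluoro member shifts by +18.5 kcal/mol, the one of the chloro member by +18.6 kcal/mol; the difference was +6.8 kcal/mol and becomes +6.9 kcal/mol: a change of 0.1 kcal/mol.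

From 357 reactions of this class 461 pairs were formed and counted: by size, reaction energies shift by 18.1 kcal/mol in the median and differences change by 0.3 kcal/mol; eight in ten differences change by no more than 0.7 kcal/mol; a lower member can be named in electronic energy in 393 pairs: in free energy the same member is lower in 378, the other in none, and the call is too close in 15; that count includes this pair.

On a further pair from this class, carry the difference in electronic energy over unchanged; eight times out of ten the difference in free energy lies within 0.7 kcal/mol of that; in 378 of the 393 ranked pairs the lower member stays the same; single reaction energies are shifted at least twice as much, 18.1 kcal/mol against 0.3 kcal/mol in the median; agreement between the two settings is counted; the accuracy of the harmonic treatment is a separate matter.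

Carried over unchanged, this pair's difference would be off by 0.1 kcal/mol, within the 0.7 kcal/mol allowed; and the fluoro member keeps the lower reaction energy from electronic energy to free energy.

How often such an estimate holds was counted on some computed cases of the class; for further cases it may hold less often.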